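The reaction as drawn is `C[C@@H:4](c1ccoc1)[OH:5].C/[CH:8]=[N:1]/C>>C[C:4](c1ccoc1)=[O:5].C[CH2:8][NH:1]C`. As drawn, from left to right, this step is an uncatalysed transfer of two hydrogens from an alcohol to an imine. In the alcohol `C[C@H:4]([OH:5])c1ccoc1`, the carbon C4 carries a methyl group, a furan ring, the hydroxyl oxygen O5 and the hydrogen H4, and it is a stereocentre. The ring is joined to C4 through a carbon one atom removed from the ring oxygen. O5 bears H5. In the imine `C/[CH:8]=[N:1]/C`, C8 carries a methyl group and one hydrogen, and N1 carries a methyl group. H4 passes from C4 to C8, and H5 passes from O5 to N1: H4-C4 and O5-H5 break, while H4-C8 and H5-N1 form. C4-O5 rises to a double bond, and C8-N1 drops to a single bond. The ketone `C[C:4](=[O:5])c1ccoc1` has C4 as its carbonyl carbon, flanked by the methyl group and the furan ring, and C4 is no longer a stereocentre. The amine `C[CH2:8][NH:1]C` has N1 bearing the former H5, a methyl group and C8, which is the methylene carbon of an ethyl group and holds the former H4. No structure was relaxed in a solvent model: each such model acts on the gas-phase geometries as they are; the level is B3LYP-D3(BJ)/def2-SVP throughout, and the kind of energy is electronic; the zero of every barrier is the separated molecules. For this step a barrier of 16.4 kcal/mol in the gas phase stands beside one of 17.2 kcal/mol in a conductor-like polarizable continuum model of toluene, and the shift is +0.8 kcal/mol. Taking the 167 counted steps of the class together, eight of ten shifts lie from +0.4 kcal/mol to +1.1 kcal/mol, around a median of +0.8 kcal/mol; this step is one of the counted; it lies within that span. As for a further step of this class, the barrier in the gas phase plus 0.8 kcal/mol serves as the estimate of the one in the conductor-like model of toluene; that estimate has a margin of 0.4 kcal/mol, the span's greatest distance from the median; the margin is on the shift alone, not on how true the continuum model is. Put to this step, the rule gives 16.4 kcal/mol plus 0.8 kcal/mol, or 17.2 kcal/mol: to the tenth the barrier computed in the conductor-like model of toluene; had nothing been added, 0.8 kcal/mol would lie between the two. With the geometries unchanged, a better level, ωB97M-V/def2-TZVP, gives this step a gas-phase barrier of 26.9 kcal/mol.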